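The bonds to be made and broken are named by their atom labels in `O=[C:4]1[CH2:1][CH:3]=[C:8](C2CCC2)[CH2:5][O:2]1>>O=[C:4]=[O:2].C1CC([C:8]([CH:3]=[CH2:1])=[CH2:5])C1`. As drawn, from left to right, this step is a retro-hetero-Diels-Alder loss of carbon dioxide from a 3,6-dihydro-2-pyranone to a diene. C1-C4 and C5-O2 are the two bonds that break. The reactant `O=[C:4]1[CH2:1][CH:3]=[C:8](C2CCC2)[CH2:5][O:2]1` is a ring of six atoms, read round as C4, C1, C3, C8, C5 and O2. C4 is the carbonyl carbon: it holds a doubly bonded oxygen outside the ring and a single bond to O2 inside it. C1 and C5 are methylene carbons, and C3 carries one hydrogen. C8 carries the cyclobutyl group and no hydrogen. The ring double bond is C3-C8, and it drops to a single bond. C1-C3 rises to a double bond and C8-C5 rises to a double bond, which gives the diene `C=CC(=C)C1CCC1`. C4 and O2 leave in `O=[C:4]=[O:2]`, where O2-C4 rises to a double bond. The level is B3LYP-D3(BJ)/def2-SVP throughout, and the kind of energy is electronic; as its zero a barrier has the reactant at its lowest located minimum; the geometries are those optimised in the gas phase, and a solvent model enters by single-point energies on them. In the gas phase this step's barrier is 41.2 kcal/mol; in a conductor-like polarizable continuum model of toluene it is 40.1 kcal/mol; the shift with the change of medium is -1.1 kcal/mol. In the class as counted, 493 steps, the median of the shifts is -1.2 kcal/mol, and -2.2 kcal/mol to -0.4 kcal/mol is the span of eight in ten; this step belongs to those counted and lies within that span. Should a further step of the class come up, the barrier in the gas phase less 1.2 kcal/mol serves as the estimate of the one in the conductor-like model of toluene; the margin on that is 1.0 kcal/mol (so far does the span reach from its median); no error of a continuum model is in that margin, only the spread of the shift; with 1.0 kcal/mol of margin on 1.2 kcal/mol, eight cases of ten share the sign of the shift, while its size runs from -2.2 kcal/mol to -0.4 kcal/mol. For the step at hand, 41.2 kcal/mol less 1.2 kcal/mol gives 40.0 kcal/mol, while the conductor-like model of toluene gives 40.1 kcal/mol, and that leaves 0.1 kcal/mol, inside the margin; had nothing been taken off, 1.1 kcal/mol would lie between the two.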